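How high is the barrier for this step: `C(=O)(Nc1ccccc1)Nc1c([c:1]c(cc1)C)OC[CH:3]=[CH2:6]>>c1c(c2[c:1](c(C)c1)[C@@H:3](CO2)[CH2:6])NC(Nc1ccccc1)=O`?

As drawn, the step is a closure of a five-membered ring by an aryl radical at an allyl group.

Look at the left side of the drawing. C1 is a ring carbon with no hydrogen, and it carries the unpaired electron. One neighbour of C1 bears the methyl group; the other bears the oxygen of the allyl group. Go along that chain from the oxygen and you meet a methylene carbon, then C3, then the terminal C6, with a double bond between C3 and C6. The next ring carbon along carries a nitrogen of the urea group, which has a phenyl group on its other nitrogen.

What has to change? Compare the two sides. C3-C1 is the one new bond, and C6-C3 becomes single. Nothing breaks. In the product, C6 is a methylene end on C3 and carries the unpaired electron.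

Two questions are open. How close are C3 and C1 in the transition state? And what has happened to C6-C3 there? Take the reactant: it shows C6-C3 at 1.32 Å at the start of the path. At the saddle point you find C3-C1 of length 2.31 Å at the saddle point, beside a C6-C3 separation of 1.35 Å at the saddle point. In the product you have a C3-C1 separation of 1.52 Å at the product end of the path and a C6-C3 distance of 1.49 Å in the path's last minimum.

Now, what does the step cost? The neural network potential OrbMol v2 provided the energies and structures. For the energies, the measure is gas-phase electronic energy, from the reactant-side minimum. The computation returns a barrier that comes to 4.7 kcal/mol. And the balance of the whole step? Here you have a reaction energy that comes to -33.0 kcal/mol from start to end of the path. The path was traced from a single starting conformer. The potential approximates ωB97M-V with def2-TZVPD.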